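The forecaster could see the structures, the bonds that change, the level, the medium and the question asked. It could see no number of the calculation. The step as drawn is `C[CH:3]1C[CH:2]1[C:4](O)=[CH2:7].[H][H]>>C[CH2:3]C/[CH:2]=[C:4](\O)[CH3:7]`. Partner A is `[H][H]`, which bears Ha and Hb, and partner B is `[CH2:7]=[C:4](O)[CH:2]1C[CH:3]1C`, which bears C2, C3, C4 and C7.

Partner B carries a three-membered ring made of C2, C3 and one methylene carbon. C3 bears a methyl group. C2 bears C4, which holds a hydroxyl group and a double bond to the methylene end C7. C3-C2 breaks, and so does Hb-Ha, while C3-Hb and C7-Ha form. C7-C4 drops to a single bond and C4-C2 rises to a double bond, which leaves an open chain with its hydroxyl group still on C4. The atoms Hb, Ha, C7, C4, C2 and C3 make up the ring of six atoms at the transition state.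

What kind of step did this look like? The forecaster reasoned that it would be a concerted hydrogen transfer of the pericyclic type. It argued that C3-C2 would take the role of the allylic carbon-hydrogen bond of an ene reaction and that C7-C4 would act as the double bond of the ene component. The forecaster expected the step to release much energy because the three-membered ring would open and two strong carbon-hydrogen bonds would form. The forecaster argued that breaking C3-C2 and Hb-Ha in one concerted motion would be costly, and that this cost would fix its figure for the barrier.

What should the saddle point look like? One would expect C3-C2 to be stretched considerably but still short of broken. C7-Ha should still be long at that point. The forecaster reasoned that the synchronous character of the process would keep the transition state central despite the energy released.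

How high is the climb? The level is ωB97M-V/def2-TZVP//B3LYP-D3(BJ)/def2-SVP in the gas phase and the energies are given in electronic energy, unless something else is named; a barrier is counted from the separated molecules. For this step the calculation gives a barrier of 60.5 kcal/mol in electronic energy above the separated molecules at ωB97M-V/def2-TZVP//B3LYP-D3(BJ)/def2-SVP in the gas phase. The blind forecast of 44.0 kcal/mol for the barrier in electronic energy above the separated molecules at ωB97M-V/def2-TZVP//B3LYP-D3(BJ)/def2-SVP in the gas phase was 16.5 kcal/mol too low.

Which pair of frontier orbitals stands closer? The gap from the HOMO of partner A to the LUMO of partner B at B3LYP-D3(BJ)/def2-SVP, 12.4 eV, is larger than the gap from the HOMO of partner B to the LUMO of partner A at B3LYP-D3(BJ)/def2-SVP, 7.9 eV.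

How long is the ring bond at the saddle point? It starts from a C3-C2 distance of 1.53 Å at the reactant end of the path, and the optimised structure has a C3-C2 distance of 2.08 Å at the transition state. The forecast of 2.05 Å for C3-C2 was 0.03 Å too short, which counts as a hit.

And the new bond to the methylene end? The path ends with a C7-Ha distance of 1.11 Å at the product end of the path, and its saddle point carries a C7-Ha distance of 1.67 Å at the transition state. The forecast of 1.45 Å for C7-Ha was 0.22 Å too short.

What of the remaining hydrogen distances? Partner A goes from an Hb-Ha distance of 0.76 Å at the reactant end of the path to an Hb-Ha distance of 0.94 Å at the transition state. The other new bond shows a C3-Hb distance of 1.64 Å.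

Next come the bond orders. Bond orders are Wiberg bond orders in the IAO basis and charges are IAO charges, at B3LYP-D3(BJ)/def2-SVP. For the two bonds that form, the bond order of C3-Hb at the transition state, 0.35, and that of C7-Ha, 0.32, are about the same. For the two bonds that break, the bond order of Hb-Ha at the transition state, 0.58, is larger than that of C3-C2, 0.38. The bonds on either side of C4 show a bond order of 1.40 for C7-C4 at the transition state and a bond order of 1.41 for C4-C2. In the motion of the atoms, along the path the bonds change in one stage, and along the path C3-Hb and C7-Ha change together.

How far has each bond come at the saddle point? Of the bonds that form, C3-Hb stands at 37% of its change in bond order at the transition state, and C7-Ha stands at 33% of its change in bond order. Of the bonds that break, C3-C2 stands at 60% of its change in bond order, and Hb-Ha stands at 42% of its change in bond order. At the transition state, C3-C2 is further along than C7-Ha. With all four in view, on average the four forming and breaking bonds stand at 43% of their change in bond order at the transition state, and the step has a synchronicity of 0.87 at the transition state. There remains the place of the saddle point on the path. The blind forecast that the transition state would be central holds: the transition state is central.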